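`C/[NH+:5]=[C-:2]/[CH2:1][C:3](=O)O`

Three atoms, C1, C2 and C3, make up the ring in which the bonds change at the saddle point of `C/[NH+:5]=[C-:2]/[CH2:1][C:3](=O)O>>C[NH:5][C:2]([C:3](=O)O)=[CH2:1]`. In the reactant `C/[NH+:5]=[C-:2]/[CH2:1][C:3](=O)O` the carboxyl carbon C3 is attached to the methylene carbon C1, and C1 is attached to C2, the carbon that carries the formal negative charge and is drawn with a double bond to the protonated nitrogen N5. In the product `[CH2:1]=[C:2]([NH:5]C)[C:3](=O)O` the carboxyl group stands on C2, and C1 is a terminal methylene group. The step is thus a shift of the carboxyl group from one carbon to its neighbour. C3-C2 forms. C3-C1 breaks. N5-C2 drops to a single bond, and C2-C1 rises to a double bond. The formal charges on N5 and C2 are gone in the product as drawn.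

The saddle point and the minima on both sides of it were optimised at B3LYP-D3(BJ)/def2-SVP; every other level enters as a single point on those geometries. Two questions are open. How high does the migrating group have to climb? And how much does the answer move when the level changes?

For the energies a convention is needed: barriers are counted from the minimum at the reactant end of the path; unless something else is named they are given in electronic energy, in the gas phase, at B3LYP-D3(BJ)/def2-SVP.

The shifts come ahead of the barriers themselves, with the level that shares the basis set of the geometries taken ahead of the other. In the calculation, going from B3LYP-D3(BJ)/def2-SVP to B3LYP/def2-SVP//B3LYP-D3(BJ)/def2-SVP, in electronic energy in the gas phase, moves the barrier, counted from the minimum at the reactant end of the path, by 0.1 kcal/mol, which counts as about the same. For the remaining level, going from B3LYP-D3(BJ)/def2-SVP to M06-2X/def2-TZVP//B3LYP-D3(BJ)/def2-SVP, in electronic energy in the gas phase, moves the barrier, counted from the minimum at the reactant end of the path, by 0.7 kcal/mol, which counts as about the same.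

Now the barriers, in the same order of levels. At the geometry's own level the carboxyl shift has a barrier of 29.0 kcal/mol in electronic energy above the minimum at the reactant end of the path at B3LYP-D3(BJ)/def2-SVP in the gas phase. The single points at the next level yield a barrier of 29.1 kcal/mol in electronic energy above the minimum at the reactant end of the path at B3LYP/def2-SVP//B3LYP-D3(BJ)/def2-SVP in the gas phase. The third treatment assigns the step a barrier of 29.7 kcal/mol in electronic energy above the minimum at the reactant end of the path at M06-2X/def2-TZVP//B3LYP-D3(BJ)/def2-SVP in the gas phase.

What does the shift release between its two ends? The optimised minima are separated by a reaction energy of -28.0 kcal/mol in electronic energy between the minima at the two ends of the path at B3LYP-D3(BJ)/def2-SVP in the gas phase. The computed counterpart at the second level is a reaction energy of -27.3 kcal/mol in electronic energy between the minima at the two ends of the path at B3LYP/def2-SVP//B3LYP-D3(BJ)/def2-SVP in the gas phase. The series closes with a reaction energy of -26.0 kcal/mol in electronic energy between the minima at the two ends of the path at M06-2X/def2-TZVP//B3LYP-D3(BJ)/def2-SVP in the gas phase.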